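Fork to keep straight: the same two starting structures, `CC[C:3]#[N+:8][CH2-:5]` and `CN(C)C(=O)C[C:4]#[CH:1]`, and two ways of pairing their ends. On the ethyl-bearing structure, C3 carries the ethyl group and is triple-bonded to N8, N8 has the formal positive charge, and C5 is a methylene end with the formal negative charge. On the amide-bearing structure, C1 is the terminal alkyne carbon with its hydrogen, and C4 is the alkyne carbon that carries the methylene linked to the dimethylamide group. C3 and C5 are the two ends that bond, and C1 and C4 are the two carbons that receive them. Both paths make two new carbon-carbon bonds, and the pairing is all that differs.

One way: `CC[C:3]#[N+:8][CH2-:5].CN(C)C(=O)C[C:4]#[CH:1]>>CC[C:3]1=[N:8][CH2:5][C:4](CC(=O)N(C)C)=[CH:1]1`. Here C3-C1 forms and C5-C4 forms, the substituted carbon C3 going to the unsubstituted carbon C1. This is the substituted carbon at unsubstituted carbon path, and it ends in `CCC1=NCC(CC(=O)N(C)C)=C1`.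

Other way: `CC[C:3]#[N+:8][CH2-:5].CN(C)C(=O)C[C:4]#[CH:1]>>CC[C:3]1=[N:8][CH2:5][CH:1]=[C:4]1CC(=O)N(C)C`. Here C3-C4 forms and C5-C1 forms, the substituted carbon C3 going to the substituted carbon C4. This is the substituted carbon at substituted carbon path, and it ends in `CCC1=NCC=C1CC(=O)N(C)C`.

Both products are five-membered rings with one nitrogen, one carbon-nitrogen double bond and one carbon-carbon double bond. The side chain with the dimethylamide group stands next to the ring methylene in the one product, and next to the ring carbon with the ethyl group in the other. C1-C4 is drawn triple in the starting alkyne and double in both products.

Open questions. How far has each new bond come at each transition state? Do the two new bonds of a path stay even with each other? How high is each barrier, and which path has the lower one? Where do the two transition states differ?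

One convention for everything on bond progress and charges: charges are IAO charges and bond orders are Wiberg bond orders in the IAO basis, at B3LYP-D3(BJ)/def2-SVP.

Start with C3 meeting C1. The optimised structure has C3-C1 at 2.44 Å and C5-C4 at 2.53 Å at the transition state of the substituted carbon at unsubstituted carbon path. How do the two bonds compare in progress? At the transition state of the substituted carbon at unsubstituted carbon path, C3-C1 and C5-C4 are about equally far along.

Now C3 meeting C4. Here the optimised structure shows C3-C4 at 2.47 Å and C5-C1 at 2.48 Å at the transition state of the substituted carbon at substituted carbon path. On the same question, C5-C1 and C3-C4 are about equally far along at the transition state of the substituted carbon at substituted carbon path.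

Energies next, with their convention: unless the sentence names something else, read every energy as electronic energy at ωB97M-V/def2-TZVP on geometries from B3LYP-D3(BJ)/def2-SVP in the gas phase and every barrier as measured from the separated molecules. For the two barriers, the calculation finds that going from the substituted carbon at unsubstituted carbon path to the substituted carbon at substituted carbon path lowers the barrier in electronic energy above the separated molecules at ωB97M-V/def2-TZVP//B3LYP-D3(BJ)/def2-SVP in the gas phase by 1.7 kcal/mol, from 6.5 kcal/mol to 4.8 kcal/mol. The substituted carbon at substituted carbon path is favoured over the substituted carbon at unsubstituted carbon path, of the paths computed.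

Now what sets the two transition states apart, one question at a time. How do the two forming distances compare within each path? C5-C4 at the transition state of the substituted carbon at unsubstituted carbon path, 2.53 Å, is longer than C3-C1, 2.44 Å. On the other path, C3-C4 at the transition state of the substituted carbon at substituted carbon path, 2.47 Å, and C5-C1, 2.48 Å, are about the same.

How far toward the product side do the transition states stand? The transition state is early in both paths.

Next, the charges. For the two ends of the ethyl-bearing structure, the two paths are about the same in the charge on C3 and the charge on C5, all at the transition state. That leaves the two alkyne carbons. With C3 meeting C1, the calculation has -0.25 e on C1 at the transition state of the substituted carbon at unsubstituted carbon path and -0.08 e on C4. With C3 meeting C4, the same two atoms carry -0.27 e on C1 at the transition state of the substituted carbon at substituted carbon path and -0.06 e on C4.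

And the product side? The reaction energy in electronic energy between the separate, relaxed molecules of the two sides at ωB97M-V/def2-TZVP//B3LYP-D3(BJ)/def2-SVP in the gas phase on the substituted carbon at unsubstituted carbon path, -97.7 kcal/mol, and that on the substituted carbon at substituted carbon path, -97.4 kcal/mol, are about the same.

Last item for these notes, a second pair of barriers to set beside that gap: the barrier in electronic energy above the separated molecules at B3LYP-D3(BJ)/def2-SVP in the gas phase on the substituted carbon at substituted carbon path, 1.4 kcal/mol, is lower than that on the substituted carbon at unsubstituted carbon path, 3.5 kcal/mol.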